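Question: how high is the barrier of the cycloaddition `FC(F)(F)[C:3]#[N+:2][O-:6].COC(=O)[C:4]#[C:9]C(F)(F)F>>COC(=O)[c:4]1[c:3](C(F)(F)F)[n:2][o:6][c:9]1C(F)(F)F`, and by how much does the number differ among the levels at which it was evaluated?

The bonds change within a ring of five reacting atoms at the saddle point: C3, N2 and O6 of `FC(F)(F)[C:3]#[N+:2][O-:6]`, and C4 and C9 of `COC(=O)[C:4]#[C:9]C(F)(F)F`. In the first molecule C3 carries a trifluoromethyl group and is drawn with a triple bond to N2, which bears a formal positive charge; O6 bears the negative one. In the second molecule C4 carries the methyl ester group and C9 a trifluoromethyl group. Two bonds form: C3-C4 is a new bond, and O6-C9 is a new bond as well. The product `COC(=O)[c:4]1[c:3](C(F)(F)F)[n:2][o:6][c:9]1C(F)(F)F` holds these atoms in one heterocycle, with the ester group on C4 between the two carbons that carry trifluoromethyl groups.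

The saddle point and the minima on both sides were optimised at B3LYP-D3(BJ)/def2-SVP in the gas phase. The other levels are single points on those structures. What does going to each of them do to the barrier, and how high is the barrier at each?

A convention is needed for the energies: barriers are counted from the separated molecules; unless something else is named they are given in electronic energy, in the gas phase, at B3LYP-D3(BJ)/def2-SVP.

The shifts come ahead of the barriers, and the level taken up at the start has the dispersion term left off. In electronic energy in the gas phase, the change from B3LYP-D3(BJ)/def2-SVP to B3LYP/6-31G(d)//B3LYP-D3(BJ)/def2-SVP raises the barrier, counted from the separated molecules, by 5.4 kcal/mol. Next is the level that keeps the term. In electronic energy in the gas phase, the change from B3LYP-D3(BJ)/def2-SVP to B3LYP-D3(BJ)/6-31G(d)//B3LYP-D3(BJ)/def2-SVP lowers the barrier, counted from the separated molecules, by 1.9 kcal/mol.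

Now the barriers themselves, beginning with the level of the geometry. The optimisation yields a barrier of 6.0 kcal/mol in electronic energy above the separated molecules at B3LYP-D3(BJ)/def2-SVP in the gas phase. The single points of the next level yield a barrier of 11.4 kcal/mol in electronic energy above the separated molecules at B3LYP/6-31G(d)//B3LYP-D3(BJ)/def2-SVP in the gas phase. For the remaining level the result is a barrier of 4.2 kcal/mol in electronic energy above the separated molecules at B3LYP-D3(BJ)/6-31G(d)//B3LYP-D3(BJ)/def2-SVP in the gas phase.

There remains the energy of the reaction, in the same order of levels. Ring closure comes with a -88.1 kcal/mol reaction energy in electronic energy between the separate, relaxed molecules of the two sides at B3LYP-D3(BJ)/def2-SVP in the gas phase. Then comes a -84.7 kcal/mol reaction energy in electronic energy between the separate, relaxed molecules of the two sides at B3LYP/6-31G(d)//B3LYP-D3(BJ)/def2-SVP in the gas phase. The remaining value is a -92.0 kcal/mol reaction energy in electronic energy between the separate, relaxed molecules of the two sides at B3LYP-D3(BJ)/6-31G(d)//B3LYP-D3(BJ)/def2-SVP in the gas phase.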